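The drawing: `Fc1ccc([C:9]2=[CH:6][CH:4]=[CH:8][C@H:7]2[SiH3:3])cc1>>Fc1ccc([C:9]2=[CH:7][C@H:8]([SiH3:3])[CH:4]=[CH:6]2)cc1`. The forecaster thought first of the silyl group and pictured it leaving C7 for the neighbouring C8.

As drawn, from left to right, this step is a [1,5]-sigmatropic shift of a silyl group around a cyclopentadiene ring.

The structures are easy to read. The drawn ring has five carbons. On the left, C7 is the saturated ring carbon and bears the silyl group, C9 bears the fluorophenyl group, and the double bonds are C9-C6 and C4-C8. On the right, the silyl group stands on C8, and the double bonds are C9-C7 and C4-C6. Si3-C7 breaks and Si3-C8 forms. C7-C9 and C4-C6 each rise to a double bond. C8-C4 and C6-C9 each drop to a single bond. Nothing enters or leaves the molecule, and the fluorophenyl group stays on C9.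

The forecaster reasoned that a large and polarisable silicon could bridge two carbons at once. It reasoned that the long silicon-carbon bond should be cheap to stretch. The forecaster judged that this should make the shift easier than a hydrogen or alkyl shift. The forecaster thought the remote fluorine should change little. It guessed a figure for the barrier from those points. The forecaster pictured the silicon above the edge between C7 and C8 with two partial bonds of like length. It expected each partial bond to be stretched yet still bonding, and it guessed one length for both. The forecaster argued that the motion should be almost symmetric. It expected the ring bonds to lie between single and double while the silicon bridged. The forecaster concluded that the transition state should be central.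

Now the calculation. The path runs in one stage. For the bond that breaks, the starting point is an Si3-C7 distance of 1.92 Å at the reactant end of the path. The bond that forms ends up at an Si3-C8 distance of 1.92 Å at the product end of the path.

Between those two ends lies the saddle point. Its structure has an Si3-C8 distance of 2.14 Å at the transition state, and the forecast of 2.25 Å for Si3-C8 was 0.11 Å too long, which counts as a hit. The bond being given up shows an Si3-C7 distance of 2.15 Å. The forecast of 2.25 Å for Si3-C7 was 0.10 Å too long, which counts as a hit. Si3-C8 at the transition state, 2.14 Å, and Si3-C7, 2.15 Å, are about the same.

Charge on the two ring carbons comes next, and then the bonds. On the measures used from here on, the bond orders are of Wiberg's kind, in the IAO basis and the charges are IAO charges, at B3LYP-D3(BJ)/def2-SVP. The reactant has C7 with a charge of -0.36 e at the reactant end of the path, and the saddle point has C7 with a charge of -0.25 e at the transition state. For the neighbouring carbon, the reactant has C8 with a charge of -0.16 e at the reactant end of the path, and the saddle point has C8 with a charge of -0.25 e at the transition state.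

The two bonds to silicon appear in the saddle structure as Si3-C8 with a bond order of 0.45 and Si3-C7 with a bond order of 0.42. Around the ring, the saddle structure has C7-C9 with a bond order of 1.31 and C4-C6 with a bond order of 1.47. The remaining two ring bonds come in with C8-C4 with a bond order of 1.32 and C6-C9 with a bond order of 1.37. Si3-C8 has made 52% of its change in bond order, and Si3-C7 has made 51% of its change in bond order. The two forming and breaking bonds have made 52% of their change in bond order on average. On the look of the saddle point, the blind forecast that the transition state would be central holds: this is a central transition state.

What remains is the cost. What follows is free energy (harmonic, 1 atm) at ωB97X-D/def2-SVP on geometries from B3LYP-D3(BJ)/def2-SVP in the gas phase wherever nothing else is named, with each barrier counted from the reactant at its lowest located minimum. For the two ends of the shift, the calculation has a 0.7 kcal/mol reaction energy in free energy (harmonic, 1 atm) between the separate, relaxed molecules of the two sides at ωB97X-D/def2-SVP//B3LYP-D3(BJ)/def2-SVP in the gas phase. The shift itself faces a barrier in free energy (harmonic, 1 atm) above the reactant at its lowest located minimum at ωB97X-D/def2-SVP//B3LYP-D3(BJ)/def2-SVP in the gas phase that comes to 14.3 kcal/mol. The blind forecast of 15.0 kcal/mol for the barrier in free energy (harmonic, 1 atm) above the reactant at its lowest located minimum at ωB97X-D/def2-SVP//B3LYP-D3(BJ)/def2-SVP in the gas phase was 0.7 kcal/mol too high, which counts as a hit.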